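Both paths start from the same pair of molecules, `COC(=O)[CH:3]=[N+:7]=[N-:8]` and `Fc1ccc(C[C:2]#[CH:5])cc1`, and what differs between them is the pairing of their ends. What can be read off the drawings? In the diazo molecule, C3 carries the ester group and one hydrogen and is joined to N7, which is joined to N8; N7 bears a positive formal charge and N8 a negative one. The chain C3, N7, N8 therefore has two ends, C3 and N8, that can each take up a new bond. In the alkyne, C5 is the terminal carbon with its hydrogen, and C2 carries the methylene group that links to the fluorinated benzene ring.

Two pairings are possible. The substituted carbon at carbon path runs `COC(=O)[CH:3]=[N+:7]=[N-:8].Fc1ccc(C[C:2]#[CH:5])cc1>>COC(=O)[C@H:3]1[N:7]=[N:8][CH:5]=[C:2]1Cc1ccc(F)cc1`. Here C3-C2 forms and N8-C5 forms. The substituted carbon at nitrogen path runs `COC(=O)[CH:3]=[N+:7]=[N-:8].Fc1ccc(C[C:2]#[CH:5])cc1>>COC(=O)[C@H:3]1[N:7]=[N:8][C:2](Cc2ccc(F)cc2)=[CH:5]1`. Here C3-C5 forms and N8-C2 forms. Each product holds a ring of five atoms: C3, N7, N8 and the two former alkyne carbons. In each, C3-N7 drops to a single bond and C2-C5 drops from a triple to a double bond.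

The drawings leave open what has to be known. How long are the new bonds at each transition state? How high is each barrier, and by how much do the two differ? What, if anything, tells the two transition states apart?

Charges come up below, and by bond order is meant the Wiberg bond order in the IAO basis, by charge the IAO charge, at B3LYP-D3(BJ)/def2-SVP. Begin with the geometry. In both computed transition states the reacting atoms form a ring of five atoms, and the carbonyl group of the ester is s-trans. What are the distances across the two forming bonds? The saddle point of the pairing with C3-C2 has lengths of 2.26 Å for C3-C2 and 2.19 Å for N8-C5 at the transition state of the substituted carbon at carbon path. Swap the pairing and the computed structure has lengths of 2.20 Å for C3-C5 and 2.25 Å for N8-C2 at the transition state of the substituted carbon at nitrogen path.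

Distances alone say nothing about energy, and that needs a common zero. Unless the sentence names something else, read every energy as electronic energy at ωB97M-V/def2-TZVP on geometries from B3LYP-D3(BJ)/def2-SVP in the gas phase and every barrier as measured from the separated molecules. Set side by side, from the substituted carbon at nitrogen path to the substituted carbon at carbon path the barrier in electronic energy above the separated molecules at ωB97M-V/def2-TZVP//B3LYP-D3(BJ)/def2-SVP in the gas phase goes down by 1.6 kcal/mol, from 18.9 kcal/mol to 17.3 kcal/mol. With that gap in hand, the substituted carbon at carbon path is favoured over the substituted carbon at nitrogen path, of the paths computed.

Which differences between the two transition states can the calculation name? Take the diazo carbon. The charge on C3 at the transition state of the substituted carbon at nitrogen path, -0.17 e, and that at the transition state of the substituted carbon at carbon path, -0.18 e, are about the same. Then the terminal nitrogen: the charge on N8 at the transition state of the substituted carbon at nitrogen path, -0.08 e, is more negative than that at the transition state of the substituted carbon at carbon path, -0.05 e. What about the two carbons of the triple bond? One transition state has C2 with a charge of -0.04 e at the transition state of the substituted carbon at carbon path and C5 with a charge of -0.25 e. The other has C2 with a charge of -0.04 e at the transition state of the substituted carbon at nitrogen path and C5 with a charge of -0.23 e.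

How far along the reaction do these structures stand? The transition state is early in both paths. Has one new bond come further than its partner in the pairing with C3-C2? At the transition state of the substituted carbon at carbon path, C3-C2 and N8-C5 are about equally far along.

And the products, are they any different in energy? The reaction energy in electronic energy between the separate, relaxed molecules of the two sides at ωB97M-V/def2-TZVP//B3LYP-D3(BJ)/def2-SVP in the gas phase on the substituted carbon at nitrogen path, -49.5 kcal/mol, and that on the substituted carbon at carbon path, -50.4 kcal/mol, are about the same.

How do the two barriers stand at the level of the geometries themselves? The barrier in electronic energy above the separated molecules at B3LYP-D3(BJ)/def2-SVP in the gas phase on the substituted carbon at carbon path, 11.9 kcal/mol, is lower than that on the substituted carbon at nitrogen path, 14.3 kcal/mol.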